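What can be read off the drawing, before any number is trusted? The reaction as drawn, for the oxazol-2-yl member, is `C1C[C:4](=[CH2:3])[C:1]1=[CH2:2].c1coc([CH:8]=[O:6])n1>>c1coc([C@@H:8]2[CH2:2][C:1]3=[C:4](CC3)[CH2:3][O:6]2)n1`. The diene `[CH2:2]=[C:1]1CC[C:4]1=[CH2:3]` is a four-membered ring with two neighbouring ring carbons, C1 and C4, each carrying a methylene end, C2 and C3. Those ends bear hydrogen and nothing else. The partner is an aldehyde, and its carbon C8 and oxygen O6 receive the new bonds: C2-C8 forms, C3-O6 forms, and a six-membered ring closes in the product. The one change sits on C8, an atom that gains a bond. The oxazol-2-yl member uses `[O:6]=[CH:8]c1ncco1`, where C8 is joined directly to the ring carbon between nitrogen and oxygen. The acetoxymethyl member uses `CC(=O)OC[CH:8]=[O:6]`, where C8 is joined to a saturated carbon that carries the ester oxygen.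

What might that change do? The forecaster reasoned that the hydrocarbon diene would supply the electrons and that the aldehyde would accept them. It reasoned that anything lowering the aldehyde's empty orbital should lower the barrier. The forecaster expected the acetoxymethyl group to act through single bonds alone, one carbon removed from the reacting carbonyl. It expected the oxazol-2-yl group to act more strongly, with an electron-poor ring position conjugated with the aldehyde. Conjugation should also stabilize the starting aldehyde somewhat, but the forecaster judged that the net effect would still favor the oxazol-2-yl member. The forecaster concluded that the oxazol-2-yl member would have the lower barrier, and it guessed the size of the gap as well.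

The level is ωB97M-V/def2-TZVP//B3LYP-D3(BJ)/def2-SVP in the gas phase, the energies are given in electronic energy and a barrier is counted from the separated molecules, unless something else is named. The blind forecast that the oxazol-2-yl member would have the lower barrier holds: the barrier in electronic energy above the separated molecules at ωB97M-V/def2-TZVP//B3LYP-D3(BJ)/def2-SVP in the gas phase for the oxazol-2-yl member, 20.9 kcal/mol, is lower than that for the acetoxymethyl member, 23.5 kcal/mol. As for the size of the gap, the blind forecast of 2.0 kcal/mol for the gap by which the oxazol-2-yl member would lie below the other, both barriers taken in electronic energy above the separated molecules at ωB97M-V/def2-TZVP//B3LYP-D3(BJ)/def2-SVP in the gas phase, came out 0.6 kcal/mol too small, which counts as a hit. The barrier in electronic energy above the separated molecules at ωB97M-V/def2-TZVP//B3LYP-D3(BJ)/def2-SVP in the gas phase of the oxazol-2-yl member lies 2.6 kcal/mol below that of the acetoxymethyl member.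

A gap between two barriers says nothing yet on what differs between the two transition states. Each bond has to be looked at by itself. The group stands on C8. How long is C2-C8, the bond that closes at that atom? C2-C8 at the transition state of the oxazol-2-yl member, 2.02 Å, is longer than that bond at the transition state of the acetoxymethyl member, 1.98 Å. And what of C3-O6, the bond to the aldehyde oxygen? C3-O6 at the transition state of the oxazol-2-yl member, 1.98 Å, is shorter than that bond at the transition state of the acetoxymethyl member, 2.07 Å.

Lengths leave a question open: how far has each bond come? Bond orders are Wiberg bond orders in the IAO basis, at B3LYP-D3(BJ)/def2-SVP. The mean share of their change in bond order that the two forming bonds have made at the transition state of the acetoxymethyl member, 44%, and that at the transition state of the oxazol-2-yl member, 45%, are about the same. How evenly do the two forming bonds share that change? The synchronicity at the transition state of the oxazol-2-yl member, 0.91, is larger than that at the transition state of the acetoxymethyl member, 0.80. Inside the acetoxymethyl member, at the transition state of the acetoxymethyl member, C3-O6 is less advanced than C2-C8. Where on the path do the two saddle points stand? The transition state is central in both members.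

Could the end of the step hold the difference? The reaction energy in electronic energy between the separate, relaxed molecules of the two sides at ωB97M-V/def2-TZVP//B3LYP-D3(BJ)/def2-SVP in the gas phase for the acetoxymethyl member, -24.2 kcal/mol, and that for the oxazol-2-yl member, -24.7 kcal/mol, are about the same. One more check is owed: does the difference in barrier depend on the method? The barrier in electronic energy above the separated molecules at B3LYP-D3(BJ)/def2-SVP in the gas phase for the acetoxymethyl member, 16.9 kcal/mol, and that for the oxazol-2-yl member, 16.3 kcal/mol, are about the same.

Does the C3-O6 distance at the transition state go along with the barrier here?

In this pair the lower barrier in electronic energy above the separated molecules at ωB97M-V/def2-TZVP//B3LYP-D3(BJ)/def2-SVP in the gas phase goes with the shorter C3-O6 distance at the transition state.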